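`C[C:7]1(C)[O:2][CH:3]=[C:1]1c1ccccc1`

Notes to self for this step. Start with the drawing. The reactant has a four-membered ring with one oxygen in it. C7 carries two methyl groups and is bonded to O2 and C1. C1 carries the phenyl group, C3 carries a single hydrogen, and the ring double bond joins C3 to C1. O2 is bonded to C3 on its other side. C3 is the only ring atom with a hydrogen on it.

Written out, the reaction is `C[C:7]1(C)[O:2][CH:3]=[C:1]1c1ccccc1>>C[C:7](C)=[C:1](c1ccccc1)[CH:3]=[O:2]`.

As drawn, from left to right, this step is a four-electron ring opening of a 2H-oxete.

On the right of the arrow the ring is gone. O2 and C7 have parted, C7 still holds both methyl groups and is now doubly bonded to C1, C1 keeps the phenyl group, and C3 keeps its hydrogen and is doubly bonded to O2. The chain now reads from the two methyl groups through C7 and C1 to C3 and O2.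

Counting the drawn changes: O2-C7 breaks, and that is the one bond that goes. No new pair of atoms gets joined. C3-C1 drops to a single bond. C1-C7 rises to a double bond. O2-C3 rises to a double bond. The phenyl group and the methyl groups stay attached where they are drawn, on C1 and C7.

For these notes, energies are given in electronic energy at B3LYP-D3(BJ)/def2-SVP in the gas phase, unless something else is named, and a barrier is counted from the minimum at the reactant end of the path. Also, bond orders are Wiberg bond orders in the IAO basis.

Now along the path. The path has a single stage. Look at the atoms O2 and C7: at 27% of the stretch of the path in which the bonds change the electronic energy at B3LYP-D3(BJ)/def2-SVP in the gas phase is 18.3 kcal/mol above the minimum at the reactant end of the path, with O2-C7 at 1.82 Å (bond order 0.70).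

At what point of the stretch does O2-C7 get through the middle of its change? O2-C7 reaches half of its change at 54% of the stretch of the path in which the bonds change.

Where does the transition state lie? The transition state comes at 60% of that stretch.

And how far has the bond change come there? Judged by how far the bond change has come at the transition state, 58% (under 40% early, over 60% late), the transition state is central; the per cent of the stretch says where it lies on the way, which is another measure.

How high is the barrier? The climb comes out as a barrier of 24.5 kcal/mol in electronic energy above the minimum at the reactant end of the path at B3LYP-D3(BJ)/def2-SVP in the gas phase. Beside it stands a barrier of 28.2 kcal/mol in electronic energy above the minimum at the reactant end of the path at ωB97M-V/def2-TZVP//B3LYP-D3(BJ)/def2-SVP in the gas phase.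

Back to O2 and C7 at the top of the climb: at 60% of the stretch of the path in which the bonds change the electronic energy at B3LYP-D3(BJ)/def2-SVP in the gas phase is 24.5 kcal/mol above the minimum at the reactant end of the path, with O2-C7 at 2.08 Å (bond order 0.41).

The point at 60% of that stretch is not the path's end: its energy stands 43.7 kcal/mol above the minimum at the product end of the path. The calculation gives a reaction energy of -19.2 kcal/mol in electronic energy between the minima at the two ends of the path at B3LYP-D3(BJ)/def2-SVP in the gas phase.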